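`C[Si](C)(C)[N:3]=[N+:2]=[N-:5].CO[C:9](C)=[CH2:6]`

The ring in which the bonds change has five atoms: N3, N2 and N5 of the azide chain, and C9 and C6 of the alkene. With labels on those atoms, the whole change is `C[Si](C)(C)[N:3]=[N+:2]=[N-:5].CO[C:9](C)=[CH2:6]>>CO[C@:9]1(C)[N:3]([Si](C)(C)C)[N:2]=[N:5][CH2:6]1`.

One partner is trimethylsilyl azide, `C[Si](C)(C)[N:3]=[N+:2]=[N-:5]`, an unbranched chain of three nitrogens with a silicon atom on one end. N3 carries that silicon, which bears three methyl groups. N2 is the central nitrogen, with a formal positive charge, and N5 is the bare terminal nitrogen, with a formal negative charge.

The other partner is isopropenyl methyl ether, `[CH2:6]=[C:9](C)OC`. C9 is the substituted alkene carbon and carries a methoxy group and a methyl group. C6 is the methylene end, with two hydrogens.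

The silyl-bearing nitrogen and the substituted carbon are joined as N3-C9 forms, and the terminal nitrogen and the methylene carbon are joined as N5-C6 forms. N3-N2 drops to a single bond, and C9-C6 drops to a single bond. No bond breaks.

The product is `CO[C@@:9]1(C)[CH2:6][N:5]=[N:2][N:3]1[Si](C)(C)C`, a five-membered ring of three nitrogens in a row and two carbons. The trimethylsilyl group stays on N3, which is now a ring nitrogen bonded to N2, C9 and silicon. C9 keeps its methoxy and methyl groups and is now bonded to N3 and C6 as well. It carries four different groups, so it is a stereocentre, and the product is drawn as one mirror form. The silyl and methoxy groups therefore stand on neighbouring ring atoms. C6 is a ring methylene between C9 and N5. A double bond joins N2 and N5, the one double bond in the ring.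

A card of this reaction's class is counted over 47 reactions that we have computed ourselves, each with a path that joins its two ends; each is, as drawn, a 1,3-dipolar cycloaddition of an azide to an alkene; all of them are computed here along the path that bonds the substituted carbon of the alkene to the substituted nitrogen of the azide, and pair an azide with a 1,1-disubstituted alkene. At ωB97M-V/def2-TZVP//B3LYP-D3(BJ)/def2-SVP in the gas phase, all energies are electronic; a barrier counts from the separated molecules. The card's median barrier is 18.1 kcal/mol, and eight of ten of its barriers lie between 16.1 kcal/mol and 21.1 kcal/mol. How far such an estimate carries, the members show: left out in turn and given the median of the others, they are missed by 2.1 kcal/mol on the mean; for 57% of them the estimate lies within two kcal/mol. Made without this reaction, the estimate is 18.1 kcal/mol. Its calculated barrier is 24.8 kcal/mol. Against the card's middle eight tenths this barrier lies over the span's upper end. The estimate is 6.7 kcal/mol too low; this miss is larger than the card's mean error, 2.1 kcal/mol. At the saddle point, for N3-C9 the card's middle eight tenths run from 2.15 Å to 2.27 Å, the card's estimate is 2.20 Å, the calculated length 2.20 Å; for N5-C6 the card's middle eight tenths run from 1.99 Å to 2.12 Å, the card's estimate is 2.06 Å, the calculated length 2.05 Å. Judged by how far the bond changes have come, the transition state is early.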